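`O=[S@@:5]1[CH2:9][C:7](F)=[CH:6][CH2:8][O:3]1>>O=[S:5]=[O:3].F[C:7](=[CH2:9])[CH:6]=[CH2:8]`

`O=[S@@:5]1[CH2:9][CH:7]=[CH:6][CH2:8][O:3]1>>O=[S:5]=[O:3].[CH2:9]=[CH:7][CH:6]=[CH2:8]`

One class holds both reactions shown: taken from left to right as drawn, either one is a retro-hetero-Diels-Alder loss of sulfur dioxide from a sultine to a diene.

The single change between the two structures is the group on C7: the fluoro member bears a fluorine atom there, the hydrogen member a hydrogen atom. The left-hand side of each reaction is one six-membered ring of S5, C9, C7, C6, C8 and O3, with a second oxygen doubly bonded to S5 and a double bond between C7 and C6. The right-hand side holds two molecules: sulfur dioxide and an open-chain diene with the carbon sequence C9, C7, C6, C8. In both reactions C9-S5 and C8-O3 are gone. The right-hand side has C9-C7 and C6-C8 as double bonds, and O3-S5 is a double bond there; C7-C6 drops to a single bond. The varied group therefore sits on an atom whose bonds change. On the left-hand side its carbon is next to C9, the carbon bonded to S5; on the right-hand side that carbon is an inner atom of the diene.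

For both members the reaction energy is taken between the separate, relaxed molecules of the two sides, right-hand side less left-hand side; the four numbers rest on the structures optimised at B3LYP-D3(BJ)/def2-SVP, on which the harmonic frequencies are computed at the same level; lower means further towards the negative; at 1.0 kcal/mol or less apart, two reaction energies are too close to call; what is compared throughout is the reaction energy at B3LYP-D3(BJ)/def2-SVP in the gas phase; each free energy is that of ideal gases at 1 atm and 298.15 K; where one molecule becomes two, vibration is traded for the free motion of a further molecule, and the entropy so gained puts the reaction energy in free energy below the electronic one. The fluoro member has a reaction energy of 12.8 kcal/mol in electronic energy, the hydrogen member one of 14.4 kcal/mol; the two differ by 1.6 kcal/mol, with the fluoro member the lower. In free energy the fluoro member shows a reaction energy of -3.4 kcal/mol, the hydrogen member one of -1.6 kcal/mol; the two differ by 1.8 kcal/mol, with the fluoro member the lower. Subtracting the fluoro member's reaction energy from the hydrogen member's gives the energy of a formal exchange: the hydrogen member's reaction forwards, the fluoro member's backwards. The step from electronic energy to free energy changes the reaction energy of the fluoro member by -16.2 kcal/mol and that of the hydrogen member by -16.0 kcal/mol; the difference was +1.6 kcal/mol and becomes +1.8 kcal/mol: a change of 0.2 kcal/mol. Within the class (240 counted pairs from 221 reactions), one reaction energy shifts by 16.3 kcal/mol and a pair's difference by 0.4 kcal/mol (median sizes); in eight pairs out of ten the difference changes by 0.7 kcal/mol at most; a lower member can be named in electronic energy in 132 pairs: in free energy the same member is lower in 121, the other in none, and the call is too close in 11; that count includes this pair. For a pair of the class that was not counted, carry the difference in electronic energy over unchanged; eight times out of ten the difference in free energy lies within 0.7 kcal/mol of that; the lower member stays the lower in 121 of 132 pairs that can be ranked; single reaction energies are shifted at least twice as much, 16.3 kcal/mol against 0.4 kcal/mol in the median; the accuracy of the harmonic treatment is not what these counts test. For this pair the rule is off by 0.2 kcal/mol, a miss within the 0.7 kcal/mol that covers eight pairs in ten; the fluoro member stays the lower member, in electronic energy and in free energy.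

How often such an estimate holds was counted on some computed cases of the class; for further cases it may hold less often.

Oxidised sulfur needs a larger basis than def2-SVP. On the same geometries the more reliable ωB97M-V/def2-TZVP gives electronic reaction energies of +7.6 kcal/mol for the fluoro member and +8.8 kcal/mol for the hydrogen member.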